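`C/[N:2]=[N+:4](\C)[N-:8]C(=O)C(F)(F)F.C[C:1]#[C:5]C(F)(F)F`

A methyl group sits on N2 and a trifluoroacetyl group on N8 of `C/[N:2]=[N+:4](\C)[N-:8]C(=O)C(F)(F)F`; in `C[C:1]#[C:5]C(F)(F)F`, a methyl group sits on C1 and a trifluoromethyl group on C5. The whole step is drawn as `C/[N:2]=[N+:4](\C)[N-:8]C(=O)C(F)(F)F.C[C:1]#[C:5]C(F)(F)F>>C[N:2]1[N:4](C)[N:8](C(=O)C(F)(F)F)[C:1](C)=[C:5]1C(F)(F)F`.

The step drawn here, read from left to right, is a 1,3-dipolar cycloaddition of an azimine to an alkyne.

What are the molecules on each side? The left side holds two. One is an open chain of three nitrogen atoms, with N2 at one end, N8 at the other and N4 in the middle; N2-N4 is drawn as a double bond and N4-N8 as a single bond. N4 bears a formal positive charge and a methyl group, N8 a formal negative charge. The other is an alkyne, with C1-C5 drawn as a triple bond. The right side holds one molecule, `CC1=C(C(F)(F)F)N(C)N(C)N1C(=O)C(F)(F)F`, a ring of five atoms, three of them nitrogen and two carbon, with no formal charge on any atom.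

Which bonds are new on the product side? Two bonds form: N2-C5, to the carbon with the trifluoromethyl group, and N8-C1, to the carbon with the methyl group. Each end of the nitrogen chain and each alkyne carbon takes up one new bond, and N4 takes up none.

Which bonds are gone? No bond breaks as drawn. N2-N4 drops to a single bond. C1-C5, triple on the left, is a double bond on the right.

Both reaction energies are differences between the separate, relaxed molecules of the two sides, product side less reactant side; the class is one in which two molecules become one; geometries, harmonic frequencies and energies are all computed at B3LYP-D3(BJ)/def2-SVP in the gas phase. A correction of +4.1 kcal/mol leads from this step's reaction energy of -61.7 kcal/mol in electronic energy to -57.6 kcal/mol with zero-point energy.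

Zero-point energy is what vibrations hold even at absolute zero; two molecules end as one, so free motion has turned into further vibrations, and the product side holds more zero-point energy. Over 22,029 computed steps of every class in which two molecules become one (up to 28 non-hydrogen atoms), the correction has a median of +4.5 kcal/mol, and four in five lie between +3.4 kcal/mol and +5.6 kcal/mol; for a step whose class is not counted, that gives: electronic reaction energy plus 4.5 kcal/mol, margin 1.1 kcal/mol. That count is mostly of cycloadditions, though, and a whole class of any kind can lie outside its margin.

Among 413 counted steps of this class the median correction is +4.1 kcal/mol; +3.6 kcal/mol to +4.5 kcal/mol holds four in five; this step's own correction lies inside that range. The finer rule puts the reaction energy with zero-point energy of a further step of the class at its electronic reaction energy plus 4.1 kcal/mol, margin 0.5 kcal/mol, as far as that range reaches from the median; what the margin covers is the correction's spread, not the error of a reaction energy.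

On this step the coarser rule gives -57.2 kcal/mol against -57.6 kcal/mol computed: 0.4 kcal/mol apart, inside the coarser rule's margin of 1.1 kcal/mol. The class's rule on this step: -61.7 kcal/mol plus 4.1 kcal/mol gives -57.6 kcal/mol, which is the computed value to the tenth; here the class's rule comes nearer. With the geometries unchanged, a better level, ωB97M-V/def2-TZVP, gives this step an electronic reaction energy of -58.4 kcal/mol.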